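What can be read off the drawings before any number is asked for? One reactant, `[H]/[N:8]=[CH:7]\[NH2:6]`, has a carbon, C7, that bears one hydrogen and sits between two nitrogens: the amino nitrogen N6, with two hydrogens, and the doubly bonded N8, with one. The other reactant, `O=[C:10]=[NH:3]`, has a carbon, C10, doubly bonded on one side to an oxygen and on the other to the nitrogen N3, which bears a hydrogen.

Which bonds does each channel change? In channel 2, written `[H]/N=[CH:7]\[NH2:6].N=[C:10]=[O:4]>>[H]/N=[C:10](\[O:4]/[CH:7]=N\[H])[NH2:6]`, N6-C10 forms, C7-O4 forms and N6-C7 breaks. The amino group stands on C10 in the product, and O4 sits between C10 and C7. The reacting atoms form a ring of four atoms at the transition state. In channel 1, written `O=[C:10]=[NH:3].[H]/[N:8]=[CH:7]\[NH2:6]>>[H]/[N:6]=[CH:7]\[NH:8][C:10](=O)[NH2:3]`, N8-C10 forms, N3-H6 forms and N6-H6 breaks. C7-N6 rises to a double bond, N8-C7 drops to a single bond, and C10-N3 drops to a single bond. There the ring of reacting atoms at the transition state has six atoms.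

What would one say from the structures alone? The forecaster reasoned that C10 should be strongly electrophilic, since both of its neighbours would pull electron density from it. The forecaster thought that N8 should be the better nucleophile of the two nitrogens, and that N6 should have its lone pair tied up in conjugation. For channel 1 it reasoned that the shift of H6 would neutralise the charges building up on both nitrogens, and that no bond between heavy atoms would have to break. For channel 2 the forecaster argued that a poorer nucleophile would attack C10, that a weakly nucleophilic oxygen would attack C7, and that a strong bond of a conjugated system would have to be given up in a four-membered ring with no proton relay. It also expected the product of channel 2 to be the less stable one. The forecaster expected that channel 1 would have the lower barrier by a very wide margin.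

Before any energy, what has to be fixed is the convention: the level is B3LYP-D3/TZVP in the gas phase and the energies are given in electronic energy, unless something else is named; a barrier is counted from the separate reactants, each as the data set optimised it on its own. The energies are the RGD1 data set's own, at B3LYP-D3/TZVP; the set assigned each saddle point to its reaction with a trained classifier and reports no path followed from any of them at a DFT level; bond orders and charges are ours, at B3LYP-D3(BJ)/def2-SVP on the data set's geometries. On which barrier stands where: the blind forecast that channel 1 would have the lower barrier holds: the barrier in electronic energy at B3LYP-D3/TZVP in the gas phase (above the separate reactants, each as the data set optimised it on its own) on channel 2, 48.5 kcal/mol, is higher than that on channel 1, 44.9 kcal/mol. As for the size of the gap, the blind forecast of 38.0 kcal/mol for the gap by which channel 1 would lie below the other, both barriers taken in electronic energy at B3LYP-D3/TZVP in the gas phase (above the separate reactants, each as the data set optimised it on its own), came out 34.4 kcal/mol too large.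

The comparison of the two saddle points comes out as follows: channel 1 has the lower barrier of the two channels told here. How are the two product sides placed? In the calculation, the reaction energy in electronic energy at B3LYP-D3/TZVP in the gas phase (between the molecules of the two sides, each as the data set optimised it on its own) on channel 2, 5.9 kcal/mol, is higher than that on channel 1, -17.0 kcal/mol.

What sets the two transition states apart? That question needs bond orders, and here charges are IAO charges and bond orders are Wiberg bond orders in the IAO basis, at B3LYP-D3(BJ)/def2-SVP on the data set's geometries. On their position between the two sides, the transition state is central in both channels. On the mean progress of the changing bonds, the mean share of their change in bond order that the three forming and breaking bonds have made at the transition state of channel 2, 56%, is larger than that at the transition state of channel 1, 48%. How evenly do the bonds share in the change? The computed values say that the synchronicity at the transition state of channel 1, 0.78, is smaller than that at the transition state of channel 2, 0.84. Within the six-membered ring, N3-H6 is further along than N8-C10 at the transition state of channel 1. Within the four-membered ring, at the transition state of channel 2, N6-C10 is further along than C7-O4. The attacked carbon can be set side by side across the channels: the calculation finds 0.52 e on C10 at the transition state of channel 1 and 0.43 e on C10 at the transition state of channel 2. What remains is the gap itself: the barrier in electronic energy at B3LYP-D3/TZVP in the gas phase (above the separate reactants, each as the data set optimised it on its own) of channel 2 lies 3.6 kcal/mol above that of channel 1.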